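I start with the ring where the bonds change, and I want the step drawn in front of me: `CO[c:7]1o[cH:1][cH:8][cH:5]1.CCC(=O)/[CH:3]=[CH:6]\C>>CCC(=O)[C@@H:3]1[C@:7]2(OC)O[C@@H:1]([CH:8]=[CH:5]2)[C@@H:6]1C`. Six reacting atoms make that ring: C7, C5, C8, C1, C6 and C3. The step drawn here, read from left to right, is a Diels-Alder reaction.

C7 bears the methoxy group and is bonded to the ring oxygen. C1 is bonded to that oxygen too. C3 carries the propanoyl group. C6 carries the methyl group. Two bonds form: C7-C3 and C1-C6. C5-C8 rises to a double bond. C7-C5 drops to a single bond. C8-C1 drops to a single bond. C3-C6 drops to a single bond. In the product, the ring oxygen bridges C7 and C1. The transition state is exo, with the propanoyl carbonyl group s-cis to the reacting C3-C6 double bond.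

So I have one saddle point. How high is it? Which number do I call its barrier? What happens to that number when I change the kind of energy? I take these in turn.

Energies are given in electronic energy at ωB97M-V/def2-TZVP//B3LYP-D3(BJ)/def2-SVP in the gas phase and a barrier is counted from the separated molecules, unless something else is named. I begin with the bare electronic energy, and my first entry is a barrier of 16.5 kcal/mol in electronic energy above the separated molecules at ωB97M-V/def2-TZVP//B3LYP-D3(BJ)/def2-SVP in the gas phase. My second entry is a barrier of 18.0 kcal/mol in electronic energy with zero-point energy above the separated molecules at ωB97M-V/def2-TZVP//B3LYP-D3(BJ)/def2-SVP in the gas phase. Then I record a barrier of 17.3 kcal/mol in enthalpy above the separated molecules at ωB97M-V/def2-TZVP//B3LYP-D3(BJ)/def2-SVP in the gas phase.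

At the following stage I note a barrier of 31.6 kcal/mol in free energy (harmonic, 1 atm) above the separated molecules at ωB97M-V/def2-TZVP//B3LYP-D3(BJ)/def2-SVP in the gas phase. A further version stands at a barrier of 32.1 kcal/mol in free energy (low modes after Grimme, 1 atm) above the separated molecules at ωB97M-V/def2-TZVP//B3LYP-D3(BJ)/def2-SVP in the gas phase.

The last change is the standard state. The standard state of a dissolved species is a chosen reference concentration at which its free energy is quoted. On that footing, I get a barrier of 29.7 kcal/mol in free energy (harmonic, 1 M) above the separated molecules at ωB97M-V/def2-TZVP//B3LYP-D3(BJ)/def2-SVP in the gas phase. Keeping the Grimme treatment, I get a barrier of 30.2 kcal/mol in free energy (low modes after Grimme, 1 M) above the separated molecules at ωB97M-V/def2-TZVP//B3LYP-D3(BJ)/def2-SVP in the gas phase.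

Where does the step lead? I look at the two ends of the path. The step shows a reaction energy of 2.5 kcal/mol in electronic energy between the minima at the two ends of the path at B3LYP-D3(BJ)/def2-SVP in the gas phase. The step has a reaction energy of -5.3 kcal/mol in electronic energy between the minima at the two ends of the path at ωB97M-V/def2-TZVP//B3LYP-D3(BJ)/def2-SVP in the gas phase.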